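`C[C:6](C)=[O+:7][O-:5].CC(=O)CC[SH:8]`

Student: Which bonds change in this step, and between which atoms?

Tutor: Two methyl groups sit on C6 in the reaction as drawn, `C[C:6](C)=[O+:7][O-:5].CC(=O)CC[SH:8]>>CC(=O)CC[S:8][C:6](C)(C)[O:7][OH:5]`.

The step drawn here, read from left to right, is an addition of the S-H bond of a single thiol molecule across a carbonyl oxide, computed in the gas phase.

The left side holds two separate molecules. One of them, `C[C:6](C)=[O+:7][O-:5]`, is the carbonyl oxide: C6 carries a double bond to O7, O7 carries a formal positive charge, and O5, at the end of the oxygen pair, carries a formal negative charge. The other, `CC(=O)CC[SH:8]`, is the thiol: S8 bears H8 and stands at the end of a chain of two methylene groups, and a ketone group closes that chain at its far end. The right side holds a single molecule, `CC(=O)CC[S:8][C:6](C)(C)[O:7][OH:5]`, a hydroperoxide with a sulfide link at C6. Two bonds are new on the product side. C6-S8 forms, and this bond joins the two carbon skeletons. O5-H8 forms, and this bond completes the hydroperoxide group. One bond is gone: S8-H8 breaks. C6-O7 drops to a single bond. The formal charges on O7 and O5 are absent from the product, and C6, with three neighbours on the left, has four on the right.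

Energies, geometries and harmonic frequencies alike come from B3LYP-D3(BJ)/def2-SVP, gas phase; in this class two molecules become one; each reaction energy is the difference between the separate, relaxed molecules of the two sides: what the product side has, less what the reactant side has; 298.15 K, every species an ideal gas at 1 atm; the entropy term means minus the temperature times the entropy of the product side less that of the reactant side, so lost entropy shows as a plus.

For this step the calculation gives a reaction energy of -45.1 kcal/mol in electronic energy and of -26.7 kcal/mol in free energy: its correction is +18.4 kcal/mol.

Two molecules end as one, so free motion has turned into vibration: the entropy term alone comes to +14.3 kcal/mol; the rest of the correction, +4.1 kcal/mol, is zero-point energy and thermal enthalpy.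

Across all classes, over 30,148 computed steps in which two molecules become one (none larger than 28 non-hydrogen atoms), the corrections centre on a median of +18.1 kcal/mol, with four in five between +16.0 kcal/mol and +19.8 kcal/mol; for a similar step of a class not counted here the rule by the count of molecules says: add 18.1 kcal/mol to its electronic reaction energy; margin 2.1 kcal/mol. The margin is too narrow for some kinds of joining, though, whose correction is only about 15 kcal/mol.

The 92 steps counted for this class have their median correction at +17.8 kcal/mol, and four in five of the corrections lie between +17.0 kcal/mol and +19.1 kcal/mol; the step told here stands inside that range.

On a further step of the class the estimate of the reaction energy in free energy is its electronic reaction energy plus 17.8 kcal/mol, with a margin of 1.3 kcal/mol (how far that range reaches from its median: at least four in five of the counted steps stay within that margin); a margin here is on the correction alone, not on the reaction energy's own accuracy.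

This step by the count of molecules: -27.0 kcal/mol, against -26.7 kcal/mol from the calculation, a gap of 0.3 kcal/mol, inside the count's margin of 2.1 kcal/mol.

The class's rule on this step: -45.1 kcal/mol plus 17.8 kcal/mol gives -27.3 kcal/mol, which lies 0.6 kcal/mol from the computed -26.7 kcal/mol, inside the class's margin of 1.3 kcal/mol; of the two the rule by the count of molecules lands nearer.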